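`CC(C)/[CH:2]=[S+:8]/[O-:6].C/[CH:4]=[CH:9]/c1ccco1>>CC(C)[C@@H:2]1[S:8][O:6][C@H:4](C)[C@H:9]1c1ccco1`

`CC(C)/[CH:2]=[S+:8]/[O-:6].C/[CH:4]=[CH:9]/C(F)(F)F>>CC(C)[C@H:2]1[S:8][O:6][C@@H:4](C)[C@@H:9]1C(F)(F)F`

One class holds both reactions shown: taken from left to right as drawn, either one is a 1,3-dipolar cycloaddition of a sulfine (a thiocarbonyl oxide) to an alkene.

Same in both: the left-hand side holds two molecules, and one of them is identical, the sulfine `CC(C)/[CH:2]=[S+:8]/[O-:6]`, with an isopropyl group on C2, a double bond C2-S8, and O6 on S8. Its formal charges are plus on S8 and minus on O6. The second molecule is an alkene with a double bond between C4 and C9 and a methyl group on C4: `C/[CH:4]=[CH:9]/c1ccco1` in the 2-furyl member, `C/[CH:4]=[CH:9]/C(F)(F)F` in the trifluoromethyl member. The right-hand side of each is one molecule, `CC(C)[C@@H:2]1[S:8][O:6][C@H:4](C)[C@H:9]1c1ccco1` in the 2-furyl member and `CC(C)[C@H:2]1[S:8][O:6][C@@H:4](C)[C@@H:9]1C(F)(F)F` in the trifluoromethyl member. Its ring has five atoms: C2, S8, O6, C4, C9. In both members, C2-C9 forms and O6-C4 forms. C2-S8 drops to a single bond. C9-C4 drops to a single bond. The formal charges on S8 and O6 are gone. The one changed group is the substituent on C9: a 2-furyl group in the 2-furyl member, a trifluoromethyl group in the trifluoromethyl member. On the left-hand side it stands on C9, an alkene carbon and one of the atoms whose bonds change, next to C4. On the right-hand side it stands on C9 as a ring carbon bonded to C2 and C4.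

Lower means more negative or less positive, and a lower member is named only where the two differ by more than 1.0 kcal/mol; the structures of reactants and products were optimised once, at B3LYP-D3(BJ)/def2-SVP, and both levels use them; gas phase and electronic energy are common to the four reaction energies; one definition serves both members: right-hand side less left-hand side, taken between the separate, relaxed molecules of the two sides.

The 2-furyl member's reaction energy at B3LYP/def2-SVP amounts to -31.5 kcal/mol, the trifluoromethyl member's to -38.3 kcal/mol: the trifluoromethyl member is lower in reaction energy by 6.8 kcal/mol.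

At B3LYP-D3(BJ)/def2-SVP the 2-furyl member shows a reaction energy of -42.0 kcal/mol, the trifluoromethyl member one of -48.3 kcal/mol, so that the trifluoromethyl member lies 6.3 kcal/mol lower.

The difference, the trifluoromethyl member's reaction energy less the 2-furyl member's, is itself a reaction energy: that of a formal exchange, the trifluoromethyl member's reaction run forwards and the 2-furyl member's run backwards.

The 2-furyl member's reaction energy shifts by -10.5 kcal/mol between B3LYP/def2-SVP and B3LYP-D3(BJ)/def2-SVP; the trifluoromethyl member's shifts by -10.0 kcal/mol: the difference goes from -6.8 kcal/mol to -6.3 kcal/mol, a change of 0.5 kcal/mol.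

From 376 reactions of this class 480 pairs were formed and counted: the median shift of a reaction energy is 9.4 kcal/mol in size, the median change of a difference 0.5 kcal/mol; eight in ten differences change by 1.2 kcal/mol or less; of 372 pairs with a lower member at B3LYP/def2-SVP, that member is still the lower at B3LYP-D3(BJ)/def2-SVP in 347, the other one in none, and the call is too close in 25; that count includes this pair.

Given a further pair from this class, the difference at B3LYP/def2-SVP is kept as the estimate at B3LYP-D3(BJ)/def2-SVP, with 1.2 kcal/mol either way covering eight cases out of ten; the ranking is kept in 347 of 372 ranked pairs; for a single reaction energy the median shift is 9.4 kcal/mol, two times the difference's 0.5 kcal/mol or more; the accuracy of either level is not what these counts test.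

This pair's own difference changes by 0.5 kcal/mol between the two settings, within the rule's 1.2 kcal/mol; at B3LYP/def2-SVP as at B3LYP-D3(BJ)/def2-SVP, the lower reaction energy belongs to the trifluoromethyl member.

How often such an estimate holds was counted on some computed cases of the class; for further cases it may hold less often.

A basis as small as def2-SVP describes oxidised sulfur poorly. The reaction energies are better taken from ωB97M-V/def2-TZVP, which on the same geometries gives -35.6 kcal/mol for the 2-furyl member and -39.1 kcal/mol for the trifluoromethyl member.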